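Student: When `[CH2-]/[N+](C)=C/c1ccc(F)cc1` meets `C#CC`, which carbon of the alkyne bonds to which carbon of the other molecule, and how high is each barrier?

Tutor: Let us start with what the drawing tells us, before any energy. In `C/[N+:9]([CH2-:2])=[CH:3]\c1ccc(F)cc1` the nitrogen N9 carries a methyl group and a formal positive charge. Its two carbon neighbours are unlike: C2 is a bare methylene end with a formal negative charge, and C3 carries one hydrogen and the fluorophenyl ring. In `C[C:8]#[CH:5]` the two reacting carbons are unlike as well: C5 is the terminal carbon with its hydrogen, and C8 carries the methyl group. Each molecule thus has one substituted and one unsubstituted reacting carbon, and two pairings are possible.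

The first pairing is `C/[N+:9]([CH2-:2])=[CH:3]\c1ccc(F)cc1.C[C:8]#[CH:5]>>C[N:9]1[CH2:2][C:8](C)=[CH:5][C@H:3]1c1ccc(F)cc1`. Here C3-C5 and C2-C8 form, and each substituted carbon meets an unsubstituted one, giving `CC1=C[C@@H](c2ccc(F)cc2)N(C)C1`. We call this the substituted carbon at unsubstituted carbon path. The second pairing is `C/[N+:9]([CH2-:2])=[CH:3]\c1ccc(F)cc1.C[C:8]#[CH:5]>>C[N:9]1[CH2:2][CH:5]=[C:8](C)[C@H:3]1c1ccc(F)cc1`. Here C3-C8 and C2-C5 form, the two substituted carbons meet, and the product is `C[C:8]1=[CH:5][CH2:2][N:9](C)[C@@H:3]1c1ccc(F)cc1`. We call this the substituted carbon at substituted carbon path. Two bonds form on each path, and C3-N9 drops to a single bond. In each drawn product the ring has five atoms: N9, C2, C3 and the two former alkyne carbons, which keep a double bond between them.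

What might one expect from these structures alone? The forecaster reasoned that propyne would be barely polarized, and it thought that orbital matching would favour pairing C2 with C5 only weakly. The forecaster reasoned that the path forming C3-C8 would bring the fluorophenyl ring and the methyl group into the same region of space, and it judged that this penalty would outweigh the orbital effect. The forecaster expected that the substituted carbon at unsubstituted carbon path would have the lower barrier.

Now for the energies: unless something else is named, an energy here is an electronic energy at ωB97M-V/def2-TZVP on geometries from B3LYP-D3(BJ)/def2-SVP in the gas phase and a barrier is counted from the separated molecules. On the two barriers, the blind forecast that the substituted carbon at unsubstituted carbon path would have the lower barrier does not hold: the barrier in electronic energy above the separated molecules at ωB97M-V/def2-TZVP//B3LYP-D3(BJ)/def2-SVP in the gas phase on the substituted carbon at unsubstituted carbon path, 0.8 kcal/mol, and that on the substituted carbon at substituted carbon path, 0.5 kcal/mol, are about the same. Put as a single gap, the barrier in electronic energy above the separated molecules at ωB97M-V/def2-TZVP//B3LYP-D3(BJ)/def2-SVP in the gas phase of the substituted carbon at substituted carbon path and that of the substituted carbon at unsubstituted carbon path lie 0.3 kcal/mol apart, which counts as about the same. The substituted carbon at substituted carbon path and the substituted carbon at unsubstituted carbon path lie too close to name a winner.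

Next, let us look at the transition states themselves. On each path the reacting atoms form a ring of five atoms. Bond orders are Wiberg bond orders in the IAO basis and charges are IAO charges, at B3LYP-D3(BJ)/def2-SVP. The transition state is early in both paths. The two paths are about the same in the mean share of their change in bond order that the two forming bonds have made and the charge on C3, all at the transition state.

Now to what differs between them: how evenly do the two new carbon-carbon bonds develop? The synchronicity at the transition state of the substituted carbon at unsubstituted carbon path, 0.98, is larger than that at the transition state of the substituted carbon at substituted carbon path, 0.86. C2-C8 and C3-C5 are about equally far along at the transition state of the substituted carbon at unsubstituted carbon path.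

Then take the charges, atom by atom, starting with the alkyne carbons. The calculation has C5 with a charge of -0.27 e at the transition state of the substituted carbon at unsubstituted carbon path, beside C8 with a charge of -0.05 e. For the other pairing it has C5 with a charge of -0.27 e at the transition state of the substituted carbon at substituted carbon path, beside C8 with a charge of -0.06 e. At the methylene end, the two paths show C2 with a charge of -0.29 e at the transition state of the substituted carbon at unsubstituted carbon path and C2 with a charge of -0.27 e at the transition state of the substituted carbon at substituted carbon path.

Now the two products, each with its ring closed. The reaction energy in electronic energy between the separate, relaxed molecules of the two sides at ωB97M-V/def2-TZVP//B3LYP-D3(BJ)/def2-SVP in the gas phase on the substituted carbon at unsubstituted carbon path, -88.5 kcal/mol, and that on the substituted carbon at substituted carbon path, -89.3 kcal/mol, are about the same. For the same two paths there is a second pair of barriers to read beside the pair you have already seen: the barrier in electronic energy above the separated molecules at B3LYP-D3(BJ)/def2-SVP in the gas phase on the substituted carbon at unsubstituted carbon path, -0.5 kcal/mol, is higher than that on the substituted carbon at substituted carbon path, -1.6 kcal/mol.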